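Notes to self, groups at the reacting atoms, straight off the drawing: `COC(=O)C[C:9]#[N+:5][S-:3].CC(=O)O[CH:6]=[CH2:4]>>COC(=O)C[C:9]1=[N:5][S:3][CH2:4][C@H:6]1OC(C)=O`. The step drawn here, read from left to right, is a 1,3-dipolar cycloaddition of a nitrile sulfide to an alkene.

Left-hand molecule, `COC(=O)C[C:9]#[N+:5][S-:3]`: a chain of three atoms, with C9 triple-bonded to N5 and N5 singly bonded to S3. Formal charges as drawn are plus on N5 and minus on S3. C9 carries one substituent, a methylene group, and that methylene links it to a methyl ester group. S3 carries nothing besides N5.

Right-hand molecule, `CC(=O)O[CH:6]=[CH2:4]`: a two-carbon alkene, with C6 double-bonded to C4. C6 carries one hydrogen and the single-bonded oxygen of an acetate group. C4 is a terminal methylene end, with two hydrogens and nothing else.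

Pairing of the ends: C9 meets C6, and S3 meets C4. C9-C6 is a new bond, joining the carbon with the ester side chain to the carbon with the acetate oxygen. S3-C4 is the other new bond, joining the sulfur end of the three-atom chain to the methylene end of the alkene. Two bonds form and none breaks. C9-N5 drops to a double bond, and C6-C4 drops to a single bond.

The product, `COC(=O)C[C:9]1=[N:5][S:3][CH2:4][C@H:6]1OC(C)=O`, has a new five-membered ring made of C9, N5, S3, C4 and C6, and it is neutral as drawn, with both formal charges gone. In that ring C9 bears the ester side chain and a double bond to N5, C6 is a stereocentre bearing the acetate oxygen and one hydrogen, and C4 is a methylene bonded to S3.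

Both barriers are electronic energies in the gas phase, counted from the complex of the two partners, on geometries from B3LYP-D3(BJ)/def2-SVP. Counted from the separated molecules this step's barrier at B3LYP/def2-SVP is 11.2 kcal/mol: the two first bind to a complex 3.7 kcal/mol below them, and it is from that complex that the climb to the saddle point starts; so the barriers here count from it. The depth of the complex is no sharp number here: in a double-zeta basis close partners borrow each other's basis functions, and that lowers both the complex and the transition state by a few kcal/mol against the separated molecules.

Between B3LYP/def2-SVP and B3LYP-D3(BJ)/def2-SVP this step's barrier moves by -1.8 kcal/mol: from 14.9 kcal/mol to 13.1 kcal/mol. In its class, 667 steps computed alike, the same change comes to -2.7 kcal/mol in the median and to between -3.8 kcal/mol and -1.2 kcal/mol in eight of ten: this step lies inside that span. A next step of this class computed alike: its barrier at B3LYP/def2-SVP plus the class's median, give or take 1.5 kcal/mol, is what to expect at B3LYP-D3(BJ)/def2-SVP: it held in eight of ten or more of these steps. For this step too the sum came within the allowance: 12.2 kcal/mol, 0.9 kcal/mol from its barrier at B3LYP-D3(BJ)/def2-SVP; taken as it is, the barrier at B3LYP/def2-SVP misses that at B3LYP-D3(BJ)/def2-SVP by 1.8 kcal/mol; this step is one of the 667 steps counted.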